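What the forecaster had before it was the pair of drawn structures, the list of bonds that change, the shape asked for (exo, s-cis) and the level and medium of the question; it had no energy, no distance and no bond order. The reaction is `COC/[CH:3]=[CH:9]/[CH:4]=[CH2:7].O=C[C:8](Br)=[CH2:5]>>COC[C@@H:3]1[CH:9]=[CH:4][CH2:7][C@@:8](Br)(C=O)[CH2:5]1`. As to names, partner A is `[CH2:7]=[CH:4]/[CH:9]=[CH:3]/COC`, which bears C3, C4, C7 and C9, and partner B is `[CH2:5]=[C:8](Br)C=O`, which bears C5 and C8. Read off the drawing, C3 carries the methoxymethyl group and C7 is a plain methylene end, while C8 carries both the bromine and the aldehyde group and C5 is again a methylene end. Two new bonds are needed, C3-C5 and C7-C8, and with them a six-membered carbon ring is drawn in the product `COC[C@@H]1C=CC[C@@](Br)(C=O)C1`.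

The forecaster reasoned that the aldehyde group would pull electron density away and make C5 the electrophilic end of its molecule. It thought that the methoxymethyl group should polarize the four-carbon chain only weakly, toward its substituted end, but that direction is probably mistaken, since such a group usually makes the unsubstituted end, C7, the more nucleophilic one. The forecaster concluded that C3-C5 should be the more advanced contact at the saddle point, and that C7-C8 should remain the longer one. It argued that charge transfer would favour the C3-C5 pairing, and that the two substituents on C8 should hold C7-C8 back. For the energy, the forecaster assumed a weakly activated four-carbon partner, and it expected the cost in free energy of bringing two molecules together to weigh on the barrier. The forecaster inferred from two incompletely made bonds that the saddle point should lie toward the reactant side of the path.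

The optimised saddle point, in which the reacting atoms form a ring of six, is characterised by a single imaginary frequency of 478i cm-1. Geometry comes next, starting with the contact at the substituted carbon of partner B: the structure has a C7-C8 distance of 2.57 Å at the transition state. The forecast of 2.58 Å for C7-C8 is 0.01 Å longer than the calculated value and counts as a hit. At the other end of the ring the calculation places a C3-C5 distance of 2.03 Å. For this second distance, the forecast of 2.12 Å for C3-C5 is 0.09 Å longer than the calculated value and counts as a hit. For reference, the finished ring has a C7-C8 distance of 1.54 Å at the product end of the path and a C3-C5 distance of 1.55 Å.

How far the bonding has come requires a definition: the bond orders are of Wiberg's kind, in the IAO basis and the charges are IAO charges, at B3LYP-D3(BJ)/def2-SVP. On that measure, C3-C5 stands at 48% of its change in bond order at the transition state, and C7-C8 stands at 21% of its change in bond order. The average is also available: the two forming bonds have made 35% of their change in bond order on average. On the position of the saddle point along the path, the blind forecast that the transition state would be early holds: this is an early transition state. The electron count of the fragments is part of the same analysis, and partner A has given up 0.17 e of charge at the transition state. The frontier orbitals of the separate molecules give the direction, since the gap from the HOMO of partner A to the LUMO of partner B at B3LYP-D3(BJ)/def2-SVP, 3.8 eV, is smaller than the gap from the HOMO of partner B to the LUMO of partner A at B3LYP-D3(BJ)/def2-SVP, 6.7 eV.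

The energies need a convention: energies are given in free energy (harmonic, 1 M) at ωB97X-D/def2-SVP//B3LYP-D3(BJ)/def2-SVP in the gas phase, unless something else is named, and a barrier is counted from the separated molecules. Reaching the saddle-point geometry takes 19.7 kcal/mol of electronic energy to distort partner A into its transition-state shape at B3LYP-D3(BJ)/def2-SVP in the gas phase. The other molecule requires 10.4 kcal/mol of electronic energy to distort partner B into its transition-state shape at B3LYP-D3(BJ)/def2-SVP in the gas phase. Against these stands an electronic interaction energy of -22.3 kcal/mol between the two distorted partners at the transition state at B3LYP-D3(BJ)/def2-SVP in the gas phase. The result of this decomposition is a barrier of 7.9 kcal/mol in electronic energy above the separated molecules at B3LYP-D3(BJ)/def2-SVP in the gas phase. The continuum models were applied as well, and going from the gas phase to the SMD (solvation model based on density) continuum model of acetonitrile at B3LYP-D3(BJ)/def2-SVP, in electronic energy, raises the barrier, counted from the separated molecules, by 1.5 kcal/mol. The whole reaction has a reaction energy in free energy (harmonic, 1 M) between the separate, relaxed molecules of the two sides at ωB97X-D/def2-SVP//B3LYP-D3(BJ)/def2-SVP in the gas phase that comes to -37.5 kcal/mol. A further single-point evaluation on the same geometries yields a barrier of 25.7 kcal/mol in free energy (harmonic, 1 M) above the separated molecules at B3LYP-D3(BJ)/def2-TZVP//B3LYP-D3(BJ)/def2-SVP in the gas phase. The value that the question concerned is a barrier of 25.5 kcal/mol in free energy (harmonic, 1 M) above the separated molecules at ωB97X-D/def2-SVP//B3LYP-D3(BJ)/def2-SVP in the gas phase. The blind forecast of 27.0 kcal/mol for the barrier in free energy (harmonic, 1 M) above the separated molecules at ωB97X-D/def2-SVP//B3LYP-D3(BJ)/def2-SVP in the gas phase lies 1.5 kcal/mol over the calculated value and counts as a hit. For steps of this kind the more reliable ωB97M-V/def2-TZVP puts the reaction energy about 6 kcal/mol higher than ωB97X-D/def2-SVP does, which would make it about -32 kcal/mol in free energy for this step. For steps of this kind ωB97M-V/def2-TZVP puts the barrier about 3 kcal/mol higher than B3LYP-D3(BJ)/def2-TZVP does.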